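In `C/[N:7]=[C:2](\C(F)(F)F)[O:5][c:9]1ccc(Cl)cc1>>C[N:7]([C:2](C(F)(F)F)=[O:5])[c:9]1ccc(Cl)cc1`, C9-N7 is the bond to be made and C9-O5 the bond to be broken. As drawn, from left to right, this step is a Chapman rearrangement.

The reactant, `C/[N:7]=[C:2](/[O:5][c:9]1ccc(Cl)cc1)C(F)(F)F`, is an aryl imidate, a neutral open-chain unit attached to a benzene ring. Its central carbon, C2, has three neighbours: the imine nitrogen N7, held by a double bond; the oxygen O5, held by a single bond; and the carbon of a trifluoromethyl group. N7 carries a methyl group besides its double bond to C2. O5 is the link between C2 and C9, and C9 is a carbon of the benzene ring. This ring is six-membered and carries one chlorine, on the carbon para to C9. The two ring carbons next to C9 each carry a hydrogen, so the only group on C9 outside the ring is O5.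

The product, `C[N:7]([C:2](=[O:5])C(F)(F)F)[c:9]1ccc(Cl)cc1`, is a tertiary amide, also neutral. C2 is now a carbonyl carbon, with O5 as its carbonyl oxygen, and it still bears the trifluoromethyl group. N7 now has three carbon neighbours: the methyl carbon, C2 and C9. O5 has C2 as its only neighbour.

Read from one structure to the other, the chlorophenyl group moves from oxygen to nitrogen within one molecule. C9-O5 breaks and C9-N7 forms, and these are the only two bonds that are made or lost outright. The chain N7, C2, O5 stays connected on both sides of the arrow, but its bonds change in order. O5-C2 rises to a double bond, and C2-N7 drops to a single bond. The reacting atoms are therefore C9, O5, C2 and N7. Among the groups on them, the trifluoromethyl group sits on C2 and the methyl group on N7, and both stay where they are. The chlorine stays on its ring carbon, para to C9. The reactant and the product are isomers, with the same atoms in both.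

How far a bond has come means the share that it has made of its change in Wiberg bond order between the path's two ends; energies are electronic, at B3LYP-D3(BJ)/def2-SVP, in the gas phase, counted from the minimum at the reactant end of the path. 43.8 kcal/mol up to the saddle point, -19.1 kcal/mol from end to end of the path. The saddle point in numbers: C9-N7 1.92 Å (bond order 0.46) and C9-O5 1.80 Å (bond order 0.50). 47%: so far, on the mean, the two forming and breaking bonds have come at the saddle point; over 111 steps of the class, computed alike, the median is 46%, and the middle eight tenths run from 45% to 47%: this step lies at the upper edge of that span, within a point of its end. Of these steps the half with a reaction energy of -18.7 kcal/mol or under has its saddle points at a median of 46%, the other half at 46%: within a point of each other: in this class the two halves do not part; this step is of the more downhill half. Beside two other classes computed alike, from the most downhill on, each with its median reaction energy and the median of how far the bonds have come at its saddle points: 85 steps of the kind a hydride shift from boron to carbon in the Lewis adduct of a borane and a carbonyl compound: -37.5 kcal/mol, 10%; this step's own class, 111 steps: -18.7 kcal/mol, 46%; 61 steps of the kind a Chugaev elimination: +3.3 kcal/mol, 45%. On a next step of this step's class allow for one point to either side of the class's median: eight of ten or more of its steps lie within that.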